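Which bonds have to be made and broken in `[CH:5]#[N+:2][NH-:1].CC(=O)N[CH:6]=[CH2:3]>>CC(=O)N[C@H:6]1[CH:5]=[N:2][NH:1][CH2:3]1`, atom by atom?

As drawn, from left to right, this step is a 1,3-dipolar cycloaddition of a nitrile imine to an alkene.

C5-C6 and N1-C3 are the two bonds to make, and no drawn bond breaks outright. C5-N2 drops to a double bond, and C6-C3 drops to a single bond. In the nitrile imine, C5 bears one hydrogen and is triply bonded to N2, which carries the formal positive charge; N2 is bonded to N1, which bears one hydrogen and the formal negative charge. In the alkene, C3 is a methylene end, and C6 bears one hydrogen and the nitrogen of an acetamide group. The product has neither formal charge: its five-membered ring runs C6, C5, N2, N1, C3, and C6 is drawn as a stereocentre.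

The zero of every barrier is the separated molecules; the barriers told here are electronic energies, all at B3LYP-D3(BJ)/def2-SVP; the structures are the gas-phase ones throughout, and a solvent model is laid on them in single-point calculations.

From the gas phase to a conductor-like polarizable continuum model of toluene this step's barrier goes from 7.1 kcal/mol to 8.7 kcal/mol: a change of +1.6 kcal/mol.

In the class as counted, 217 steps, a median shift of +1.2 kcal/mol is found, and a span of +0.8 kcal/mol to +1.7 kcal/mol for eight of ten; this step belongs to those counted and lies within that span.

Where a further step of this class comes in, add 1.2 kcal/mol to its barrier in the gas phase to estimate the one in the conductor-like model of toluene; the margin that goes with the estimate is 0.5 kcal/mol, the span's greatest distance from the median; the margin takes up the spread of the shift: how near a continuum model comes to a real solvent is another matter.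

With this step's own numbers the rule reads 7.1 kcal/mol plus 1.2 kcal/mol, or 8.3 kcal/mol, and the calculation in the conductor-like model of toluene has 8.7 kcal/mol; the two lie 0.4 kcal/mol apart, inside the margin; without the 1.2 kcal/mol of the rule the gap is 1.6 kcal/mol.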